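On the left of `COC[C@@H]1C[N:8]([Si:6](C)(C)C)[C:2]1=[O:7]>>COC[C@@H]1C[N:8]=[C:2]1[O:7][Si:6](C)(C)C`, a trimethylsilyl group stands on the nitrogen N8, and a doubly bonded oxygen, O7, stands on the carbon C2, the ring neighbour of N8. As drawn, from left to right, this step is a 1,3-shift of a silyl group from nitrogen to oxygen. The reactant is a four-membered lactam, and its ring holds one nitrogen and three carbons. Read round the ring from N8, the atoms are a methylene carbon, then a methine carbon that bears one hydrogen and a methoxymethyl side chain, then C2, which is bonded back to N8. That methine carbon is the one stereocentre of the molecule, and it is a direct neighbour of C2. Neither side of the reaction carries a formal charge. In the reactant, N8 has three single bonds, to the methylene carbon, to C2 and to Si6. Si6 bears three methyl groups beside its bond to N8, and O7 is bonded to C2 alone. C2 has three neighbours: N8, O7 and the methine carbon. The changes are confined to the atoms Si6, N8, C2 and O7. Si6-N8 breaks and Si6-O7 forms. C2-O7 drops to a single bond, and N8-C2 rises to a double bond. The methyl groups on Si6, the side chain and the methylene carbon keep all their bonds as drawn. New in the product are the silyl ether link at O7 and a ring imine: N8 bears no silicon and now has a double bond to C2, which also carries O7 and the methine carbon. Both barriers count from the reactant at its lowest located minimum, at B3LYP-D3(BJ)/def2-SVP in the gas phase, with geometries and harmonic frequencies of that level; in this class one molecule passes through the saddle point. The energy that vibrations keep at absolute zero, the zero-point energy, differs between starting point and saddle point: that difference is added. In electronic energy 39.9 kcal/mol, with zero-point energy 39.4 kcal/mol: this reaction's correction comes to -0.5 kcal/mol. In the 104 reactions counted for this class the median correction is -0.5 kcal/mol, four in five from -0.8 kcal/mol to -0.3 kcal/mol. For a further reaction of the class: its electronic barrier less 0.5 kcal/mol, margin 0.3 kcal/mol: enough in at least four of five counted reactions. Here: 39.4 kcal/mol with the median correction, 39.4 kcal/mol by the calculation: 0.0 kcal/mol apart, inside the margin.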